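Look at the reaction as drawn, and take it atom by atom: `CC(C)C(C)(C)[C:2]#[CH:4].C[B:8](Cl)[Cl:7]>>CC(C)C(C)(C)/[C:2](=[CH:4]/[B:8](C)Cl)[Cl:7]`. C4 is the end of the alkyne and carries one hydrogen. C2, its partner in the triple bond, carries a quaternary carbon, and that carbon bears two methyl groups and an isopropyl group. On the other molecule, B8 holds a methyl group and two chlorines, and one of those chlorines is Cl7. Now read across the arrow. Boron has gone to C4, Cl7 has gone to C2, and the other chlorine and the methyl group stay on B8. So two bonds form, C4-B8 and C2-Cl7, and one breaks, B8-Cl7. The step drawn here, read from left to right, is a haloboration of an alkyne, boron and the halogen adding to one side over four centres.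

What is open here? How high is the saddle point between these structures? Does that height change when you change the kind of energy? What happens when you keep the geometries and change the level? And where does the step lead?

Here the level is ωB97M-V/def2-TZVP//B3LYP-D3(BJ)/def2-SVP in the gas phase, energies are told in electronic energy and a barrier is measured from the separated molecules, save where something else is named. The calculation finds a 10.7 kcal/mol barrier in electronic energy above the separated molecules at ωB97M-V/def2-TZVP//B3LYP-D3(BJ)/def2-SVP in the gas phase. Call this your starting figure. Take zero-point energy next, and you have an 11.7 kcal/mol barrier in electronic energy with zero-point energy above the separated molecules at ωB97M-V/def2-TZVP//B3LYP-D3(BJ)/def2-SVP in the gas phase. The enthalpy of activation is the difference in enthalpy between the saddle point and the separated molecules. For our step, that quantity appears as an 11.1 kcal/mol barrier in enthalpy above the separated molecules at ωB97M-V/def2-TZVP//B3LYP-D3(BJ)/def2-SVP in the gas phase. What about free energy? You arrive at a 25.6 kcal/mol barrier in free energy (harmonic, 1 atm) above the separated molecules at ωB97M-V/def2-TZVP//B3LYP-D3(BJ)/def2-SVP in the gas phase. Turn to the treatment of the low modes, and the step shows a 25.9 kcal/mol barrier in free energy (low modes after Grimme, 1 atm) above the separated molecules at ωB97M-V/def2-TZVP//B3LYP-D3(BJ)/def2-SVP in the gas phase. And the standard state? The new choice brings you to a 23.7 kcal/mol barrier in free energy (harmonic, 1 M) above the separated molecules at ωB97M-V/def2-TZVP//B3LYP-D3(BJ)/def2-SVP in the gas phase. The same choice, with the low modes treated as before, leaves you with a 24.0 kcal/mol barrier in free energy (low modes after Grimme, 1 M) above the separated molecules at ωB97M-V/def2-TZVP//B3LYP-D3(BJ)/def2-SVP in the gas phase.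

Now hold the structures still and change the method. What becomes of the barrier? One set of structures, the saddle point and the minima on both sides as optimised at B3LYP-D3(BJ)/def2-SVP, gives a barrier in electronic energy above the separated molecules in the gas phase of 6.1 kcal/mol at B3LYP-D3(BJ)/def2-SVP, 10.2 kcal/mol at B3LYP-D3(BJ)/def2-TZVP, 9.5 kcal/mol at M06-2X/6-31G(d), 7.0 kcal/mol at PBE0-D3(BJ)/def2-TZVP and 10.7 kcal/mol at ωB97M-V/def2-TZVP. Measure each against the level of the geometry itself. From B3LYP-D3(BJ)/def2-SVP to B3LYP-D3(BJ)/def2-TZVP//B3LYP-D3(BJ)/def2-SVP the barrier, counted from the separated molecules, rises by 4.1 kcal/mol; both barriers are in electronic energy in the gas phase. Then, from B3LYP-D3(BJ)/def2-SVP to M06-2X/6-31G(d)//B3LYP-D3(BJ)/def2-SVP the barrier, counted from the separated molecules, rises by 3.4 kcal/mol; both barriers are in electronic energy in the gas phase. Finally, from B3LYP-D3(BJ)/def2-SVP to PBE0-D3(BJ)/def2-TZVP//B3LYP-D3(BJ)/def2-SVP the barrier, counted from the separated molecules, moves by 0.9 kcal/mol: the two values count as about the same; both barriers are in electronic energy in the gas phase.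

Where does the step lead? This step has a reaction energy that comes to -13.8 kcal/mol in electronic energy between the minima at the two ends of the path at B3LYP-D3(BJ)/def2-SVP in the gas phase. It also has a reaction energy that comes to -11.9 kcal/mol in electronic energy between the minima at the two ends of the path at ωB97M-V/def2-TZVP//B3LYP-D3(BJ)/def2-SVP in the gas phase.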